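`N[c:9]1n[c:3](N)[nH:1][c:2]1N`

In this step the bond to be made is C3-C9 and the bond to be broken is N1-C3, in the reaction `N[c:9]1n[c:3](N)[nH:1][c:2]1N>>[H]/[N:1]=[C:2](\N)[C@@:9]1(N)N=[C:3]1N`. By its class are meant the steps of two public data sets, computed anew, that share its pattern of bonds formed, broken and changed in order between the same elements. The reactant is a neutral imidazole with an amino group on each of its three ring carbons. Its five-membered ring runs from N1, which bears the one hydrogen on a ring atom, to C2, then to C9, then to a second ring nitrogen that has neither a label nor a hydrogen, then to C3, and back to N1. C3 stands between the two ring nitrogens, while C2 and C9 are the adjacent pair of ring carbons. Drawn with localised double bonds, the ring has one double bond between C2 and C9 and another between C3 and the unlabelled nitrogen, and N1 has single bonds to C2, to C3 and to its hydrogen. C3 and C9 are unbonded in the reactant, and the unlabelled nitrogen is the neighbour they share. N1-C3 is a bond of the ring itself. C2-C9 drops to a single bond, and N1-C2 rises to a double bond. At the saddle point the reacting atoms N1, C2, C9 and C3 form a ring of four atoms. The product contains a new three-membered ring of C3, C9 and the unlabelled nitrogen, with a carbon-nitrogen double bond from that nitrogen to C3. C9 now bears its amino group, both ring neighbours and C2, and it is a stereocentre as drawn. Outside the new ring stands an amidine group, in which C2 bears an amino group and a double bond to N1, and N1 bears its hydrogen.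
Both barriers are electronic energies in the gas phase, counted from the minimum at the reactant end of the path, on geometries from B3LYP-D3(BJ)/def2-SVP. At B3LYP/def2-SVP this step's barrier is 76.9 kcal/mol, at B3LYP-D3(BJ)/def2-SVP 76.6 kcal/mol: a move by -0.3 kcal/mol. Its class, 52 steps computed alike, has a median of +0.2 kcal/mol for that change, with eight of ten from -0.2 kcal/mol to +0.5 kcal/mol: this step lies under the lower end of that span. A small median move, +0.2 kcal/mol: what counts on a next step of this class computed alike is the allowance, 0.4 kcal/mol around the barrier at B3LYP/def2-SVP with the median added: it held in eight of ten or more of these steps. This step's own sum, 77.1 kcal/mol, misses its barrier at B3LYP-D3(BJ)/def2-SVP by 0.5 kcal/mol: more than the allowance; taken as it is, the barrier at B3LYP/def2-SVP misses that at B3LYP-D3(BJ)/def2-SVP by 0.3 kcal/mol; this step is one of the 52 steps counted.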